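`COC(=O)C[C:3]([CH2:8][CH2:6][CH:2]=[CH2:7])=[CH2:9]`

You need two bonds for this case: C7-C9 forms and C6-C8 breaks. Here is the reaction as drawn: `COC(=O)C[C:3]([CH2:8][CH2:6][CH:2]=[CH2:7])=[CH2:9]>>COC(=O)C[C:3](=[CH2:8])[CH2:9][CH2:7][CH:2]=[CH2:6]`. The step drawn here, read from left to right, is a Cope rearrangement.

What is the reactant? Read it from the ester end. A methyl ester group is joined through one methylene carbon to C3, and that methylene carbon keeps all its bonds through the step. C3 has two further links: a double bond to the methylene end C9 and a single bond to C8. From C8 the chain runs on to C6, then to C2, and C2 carries a double bond to the methylene end C7. So the reacting atoms are C9, C3, C8, C6, C2 and C7, an open chain with a double bond at each end and C6-C8 in the middle.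

What sits on those six atoms? C3 bears the ester arm and no hydrogen. C2 bears one hydrogen. C6, C7, C8 and C9 each bear two hydrogens and no other group.

In the calculation, the saddle point holds these reacting atoms in a ring of six atoms, a boat.

What is new in the product? The new bond C7-C9 links the two old methylene ends. C2-C6 rises to a double bond and C8-C3 rises to a double bond, while C7-C2 and C3-C9 each drop to a single bond. C6 and C8 are now the methylene ends, and C7 and C9 are now chain carbons. Take the labels away and both sides are the same molecule, `C=CCCC(=C)CC(=O)OC`.

Both barriers are electronic energies in the gas phase, counted from the reactant at its lowest located minimum, on geometries from B3LYP-D3(BJ)/def2-SVP. At M06-2X/def2-TZVP this step's barrier is 43.4 kcal/mol, at ωB97M-V/def2-TZVP 45.2 kcal/mol: a move by +1.8 kcal/mol. Among the 506 steps of its class computed alike the median move is +2.2 kcal/mol; between +1.8 kcal/mol and +2.8 kcal/mol lie eight of ten: this step lies at the lower edge of that span. What to allow for on a next step of this class computed alike: 0.6 kcal/mol around the barrier at M06-2X/def2-TZVP with the class's median added, as in eight of ten or more of these steps. For this step the sum is 45.6 kcal/mol and the barrier at ωB97M-V/def2-TZVP 45.2 kcal/mol: 0.4 kcal/mol apart, within the allowance.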